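What has to change in the bonds of `CCC[C:7](=[CH2:4])[N-:9][N+:1]#[C:6]C>>CCC[C:7]1=[N:9][N:1]=[C:6](C)[CH2:4]1`, and what happens to its barrier from one kind of calculation to another?

The bond to be made is C6-C4; the bonds to give way are C7-C4, which drops to a single bond, and C6-N1, a triple bond as drawn that becomes a double bond. The step drawn here, read from left to right, is a 1,5-electrocyclisation of an N-vinyl nitrile imine.

Read the reactant, `[CH2:4]=[C:7](CCC)[N-:9][N+:1]#[C:6]C`, as an open chain of five heavy atoms: C4, C7, N9, N1, C6. At one end stands C4, a terminal methylene carbon with two hydrogens, doubly bonded to C7. C7 carries a propyl group, and its third neighbour is N9. N9 bears the formal negative charge and has no hydrogen on it. Its other neighbour is N1, which bears the formal positive charge. C6 stands at the far end of the chain, triply bonded to N1, and it carries a methyl group. One molecule goes in and one comes out, so the two structures are isomers. The two ends of the chain, C4 and C6, are unbonded in the reactant, and the new bond C6-C4 closes the chain. N9-C7 rises to a double bond, and N9-N1 is drawn single on both sides. The product, `CCC[C:7]1=[N:9][N:1]=[C:6](C)[CH2:4]1`, is a neutral five-membered ring with no formal charges. C4 is now a ring methylene joined to both C6 and C7, C6 still carries its methyl group, and C7 still carries its propyl group.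

Barriers from the reactant at its lowest located minimum, in electronic energy, in the gas phase, on geometries optimised at B3LYP-D3(BJ)/def2-SVP. This step's barrier reads 18.1 kcal/mol at B3LYP-D3(BJ)/def2-SVP and 16.4 kcal/mol at B3LYP-D3(BJ)/def2-TZVP, a move by -1.7 kcal/mol. The 100 steps of its class computed alike show -1.2 kcal/mol in the median for that change, eight of ten between -1.5 kcal/mol and -0.8 kcal/mol: this step lies under the lower end of that span. The barrier at B3LYP-D3(BJ)/def2-SVP with the class's median added came within 0.4 kcal/mol of the barrier at B3LYP-D3(BJ)/def2-TZVP in eight of ten or more of these steps: allow for as much on a next step of the class. For this step the sum did not come within the allowance: 16.9 kcal/mol, 0.5 kcal/mol from its barrier at B3LYP-D3(BJ)/def2-TZVP; with nothing added the two barriers lie 1.7 kcal/mol apart; this step is one of the 100 steps counted.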